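`C[CH:8]=[N+:9]=[N-:7].CN(C)C(=O)[CH:3]=[C:1](C)C`

Five atoms make up the ring in which the bonds change: C8, N9 and N7 from one partner, C1 and C3 from the other. Which molecules supply them? The reaction as drawn is `C[CH:8]=[N+:9]=[N-:7].CN(C)C(=O)[CH:3]=[C:1](C)C>>CN(C)C(=O)[C@H:3]1[N:7]=[N:9][C@@H:8](C)[C:1]1(C)C`. As drawn, from left to right, this step is a 1,3-dipolar cycloaddition of a diazo compound to an alkene.

Take nothing here on trust, and count what is attached to each atom. In `C[CH:8]=[N+:9]=[N-:7]`, C8 carries a methyl group and a hydrogen and is double-bonded to N9; N9 bears the formal positive charge and N7, at the end of the chain, the formal negative charge. In `CN(C)C(=O)[CH:3]=[C:1](C)C`, C3 carries a hydrogen and the dimethylamide group, C1 carries two methyl groups, and a double bond joins the two. On the right of the arrow, in `CN(C)C(=O)[C@H:3]1[N:7]=[N:9][C@@H:8](C)[C:1]1(C)C`, the five atoms are closed into one ring: C8 is joined to C1, C1 to C3, C3 to N7, N7 to N9, and N9 back to C8.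

The drawing demands two new bonds, C8-C1 and N7-C3. C8-N9 drops to a single bond, and so does C1-C3. A drawing carries no energies and no distances, and for those the sceptic turns to the calculation. The level is B3LYP-D3(BJ)/def2-SVP in the gas phase, the energies are given in electronic energy and a barrier is counted from the complex of the two partners, unless something else is named. By bond order is meant the Wiberg bond order in the IAO basis, by charge the IAO charge.

How far apart do C8 and C1 stand, and N7 and C3? The point at 2% of the stretch of the path in which the bonds change has an electronic energy at B3LYP-D3(BJ)/def2-SVP in the gas phase of 8.5 kcal/mol above the complex of the two partners, with 2.66 Å for C8-C1 (bond order 0.06), 2.68 Å for N7-C3 (0.04).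

Where on this stretch does the transition state lie? 37% of the stretch of the path in which the bonds change lies before the transition state. How far have the two forming bonds come there, judged by bond order? The two forming bonds have made 33% of their change in bond order at the transition state, on average: by that measure (under 40% early, over 60% late) it is early; where it lies on the way, in per cent of the stretch, is another measure. The optimised transition state has the carbonyl group on C3 s-cis, its oxygen on the same side of its bond to C3 as the double bond C1-C3.

How high does that transition state stand? The calculation finds a barrier that comes to 17.6 kcal/mol above the complex of the two partners, in electronic energy at B3LYP-D3(BJ)/def2-SVP in the gas phase. Beside it stands a barrier that comes to 19.1 kcal/mol above the complex of the two partners, in electronic energy at ωB97M-V/def2-TZVP//B3LYP-D3(BJ)/def2-SVP in the gas phase.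

Along the path the bonds change in one stage. Past the transition state, what lengths and bond orders do C8-C1 and N7-C3 reach? The point at 96% of the stretch of the path in which the bonds change has an electronic energy at B3LYP-D3(BJ)/def2-SVP in the gas phase of 13.7 kcal/mol below the complex of the two partners, with 1.58 Å for C8-C1 (bond order 0.93), 1.70 Å for N7-C3 (0.84).

The path goes on beyond the point at 96% of that stretch: the energy there is still 7.5 kcal/mol above the minimum at the product end of the path. For the whole step, the calculation finds a reaction energy of -21.2 kcal/mol between the minima at the two ends of the path, in electronic energy at B3LYP-D3(BJ)/def2-SVP in the gas phase. On the same geometries the more reliable ωB97M-V/def2-TZVP gives this step a reaction energy of -29.8 kcal/mol.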